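`Fc1cccc([N:9]=[N+:6]=[N-:4])c1.N#C[C:3](C#N)=[CH2:1]>>N#C[C:3]1(C#N)[N:4]=[N:6][N:9](c2cccc(F)c2)[CH2:1]1`

`C[Si](C)(C)[N:9]=[N+:6]=[N-:4].N#C[C:3](C#N)=[CH2:1]>>C[Si](C)(C)[N:9]1[N:6]=[N:4][C:3](C#N)(C#N)[CH2:1]1`

The two reactions shown share their class: either one, taken from left to right as drawn, is a 1,3-dipolar cycloaddition of an azide to an alkene.

One thing changes between the two drawings: the group on N9. The 3-fluorophenyl member has a phenyl ring there, joined to N9 through a ring carbon and carrying one fluorine. The trimethylsilyl member has a silicon atom there, bonded directly to N9 and carrying three methyl groups.

The left-hand side of each reaction holds two separate molecules. One is the azide, a chain of three nitrogens, N9, N6 and N4, joined by double bonds, with a positive charge on N6 and a negative charge on N4. The other is the alkene, the same in both members, with a methylene end at C1 and two cyano groups on C3. The right-hand side holds one molecule, a five-membered ring of N9, N6, N4, C3 and C1, with no formal charges.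

The right-hand side has two new bonds, N9-C1 and N4-C3, in both members. C1-C3 drops to a single bond. In the ring, N6 is double-bonded to N4 and single-bonded to N9.

The changed group sits on N9, an atom whose bonds change, on both sides: at the end of the azide chain on the left, and on a ring atom bonded to C1 on the right. The fluorine stands further off, on the phenyl ring, with one ring carbon between its own carbon and the carbon bonded to N9.

The same structures, those optimised in the gas phase, are used in both media; the level B3LYP-D3(BJ)/def2-SVP and electronic energy are common to the four reaction energies; one definition serves both members: right-hand side less left-hand side, taken between the separate, relaxed molecules of the two sides; which member has the lower, that is the more negative, reaction energy is said only for differences above 1.0 kcal/mol.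

For the reaction energy in the gas phase the calculation returns -16.5 kcal/mol for the 3-fluorophenyl member and -12.3 kcal/mol for the trimethylsilyl member: a difference of 4.2 kcal/mol, and the 3-fluorophenyl member lies lower.

In a conductor-like polarizable continuum model of toluene the reaction energy of the 3-fluorophenyl member is -16.8 kcal/mol and that of the trimethylsilyl member -12.4 kcal/mol; the difference comes to 4.4 kcal/mol, and the lower value belongs to the 3-fluorophenyl member.

Run the trimethylsilyl member's reaction forwards and the 3-fluorophenyl member's backwards, on paper: the energy of that exchange is the trimethylsilyl member's reaction energy less the 3-fluorophenyl member's.

Putting the conductor-like model of toluene in place of the gas phase shifts the 3-fluorophenyl member's reaction energy by -0.3 kcal/mol and the trimethylsilyl member's by -0.1 kcal/mol: the difference goes from +4.2 kcal/mol to +4.4 kcal/mol, a change of 0.2 kcal/mol.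

In this class, where 837 pairs of 758 reactions are counted, this change of medium shifts a reaction energy by 0.5 kcal/mol and the difference within a pair by 0.3 kcal/mol, median sizes; in eight pairs out of ten the difference changes by at most 0.7 kcal/mol; ranking is possible in the gas phase for 574 pairs: in the conductor-like model of toluene the ranking comes out the same in 541, opposite in none, too close to call in 33; this pair was itself counted for the class.

Given a further pair from this class, take the difference in the conductor-like model of toluene to be its value in the gas phase: within 0.7 kcal/mol of that value eight times out of ten; the ranking is kept in 541 of 574 ranked pairs; one reaction energy alone shifts by 0.5 kcal/mol in the median, more than the 0.3 kcal/mol of a difference but short of double; whether the continuum model is right in itself, these counts do not say.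

This pair's own difference changes by 0.2 kcal/mol between the two settings, within the rule's 0.7 kcal/mol; in the gas phase as in the conductor-like model of toluene, the lower reaction energy belongs to the 3-fluorophenyl member.

How often such an estimate holds was counted on some computed cases of the class; for further cases it may hold less often.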